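To make and break in `N[C:6](=O)[C:1](=[O:7])/[C:9](O)=[CH:8]/N>>N[C:6](=O)[C@@H:8](N)[C:9](O)=[C:1]=[O:7]`: C6-C8 forms and C1-C6 breaks. Reading the drawing, C1 in the reactant is a carbonyl carbon bearing O7, and it links C9 to the amide carbon C6. C9 carries a hydroxyl group and is double-bonded to C8, and C8 carries an amino group and one hydrogen. In the product the amide group hangs on C8, which keeps its amino group and its hydrogen and is now a stereocentre. C1 has two neighbours, C9 and O7, which makes a ketene unit, and the hydroxyl group stays on C9. C1-C9 rises to a double bond and C9-C8 drops to a single bond. So the amide group travels from C1 across C9 to C8. At the saddle point the four carbons C1, C6, C8 and C9 form a ring, and C1-O7, a bond that changes, lies outside it.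

The geometries come from B3LYP-D3(BJ)/def2-SVP in the gas phase: the saddle point and the minima on both sides were optimised there, and every other level in these notes is a single point on those geometries. Open questions for later me: how high is this saddle point above the reactant? How far apart do the barriers at the different levels lie? What does the dispersion term do to the barrier? And how does the reaction energy read from level to level? For everything below, energies are given in electronic energy at B3LYP-D3(BJ)/def2-SVP in the gas phase, unless something else is named, and a barrier is counted from the minimum at the reactant end of the path.

Shifts before absolute values. Start with the dispersion term. At B3LYP-D3(BJ)/def2-SVP, in electronic energy, the D3(BJ) dispersion term moves the barrier, counted from the minimum at the reactant end of the path, by 0.9 kcal/mol, which counts as about the same. Two levels remain, and each swaps functional and basis set at once. In electronic energy in the gas phase, the change from B3LYP-D3(BJ)/def2-SVP to M06-2X/def2-TZVP//B3LYP-D3(BJ)/def2-SVP moves the barrier, counted from the minimum at the reactant end of the path, by 0.9 kcal/mol, which counts as about the same. For the other one, in electronic energy in the gas phase, the change from B3LYP-D3(BJ)/def2-SVP to ωB97M-V/def2-TZVP//B3LYP-D3(BJ)/def2-SVP moves the barrier, counted from the minimum at the reactant end of the path, by 0.2 kcal/mol, which counts as about the same.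

Now the barriers themselves, in the same order, opening with the level the geometries belong to. Carrying the amide group over to C8 means a barrier in electronic energy above the minimum at the reactant end of the path at B3LYP-D3(BJ)/def2-SVP in the gas phase that comes to 80.0 kcal/mol. Stripped of the dispersion term, the same saddle point has a barrier in electronic energy above the minimum at the reactant end of the path at B3LYP/def2-SVP//B3LYP-D3(BJ)/def2-SVP in the gas phase that comes to 80.9 kcal/mol. The next single point brings a barrier in electronic energy above the minimum at the reactant end of the path at M06-2X/def2-TZVP//B3LYP-D3(BJ)/def2-SVP in the gas phase that comes to 80.9 kcal/mol. The remaining one gives a barrier in electronic energy above the minimum at the reactant end of the path at ωB97M-V/def2-TZVP//B3LYP-D3(BJ)/def2-SVP in the gas phase that comes to 79.8 kcal/mol.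

Last, the two ends of the path, with the levels in the same order again. For turning the reactant into the ketene product the calculation has a reaction energy in electronic energy between the minima at the two ends of the path at B3LYP-D3(BJ)/def2-SVP in the gas phase that comes to 32.9 kcal/mol. Stripped of the dispersion term, the step shows a reaction energy in electronic energy between the minima at the two ends of the path at B3LYP/def2-SVP//B3LYP-D3(BJ)/def2-SVP in the gas phase that comes to 33.9 kcal/mol. Next stands a reaction energy in electronic energy between the minima at the two ends of the path at M06-2X/def2-TZVP//B3LYP-D3(BJ)/def2-SVP in the gas phase that comes to 28.9 kcal/mol. The set closes with a reaction energy in electronic energy between the minima at the two ends of the path at ωB97M-V/def2-TZVP//B3LYP-D3(BJ)/def2-SVP in the gas phase that comes to 28.0 kcal/mol.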